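`Fc1cccc([C@H:4]([CH:2]=[CH2:8])[O:6][C:9]#[N:3])c1`

The carbon C4 carries, besides its hydrogen, a meta-fluorophenyl ring, a vinyl group and the oxygen O6 of a cyanate group. The reaction as drawn is `Fc1cccc([C@H:4]([CH:2]=[CH2:8])[O:6][C:9]#[N:3])c1>>Fc1cccc(/[CH:4]=[CH:2]/[CH2:8][N:3]=[C:9]=[O:6])c1`. As drawn, from left to right, this step is a [3,3]-sigmatropic rearrangement of an allylic cyanate or thiocyanate to an isocyanate or isothiocyanate. In the reactant, C4 is a stereocentre. The vinyl group consists of C2, which bears one hydrogen and is bonded to C4, and the terminal methylene carbon C8, joined to C2 by a double bond. On the other side of C4, O6 is singly bonded to C9, and C9 is triply bonded to the terminal nitrogen N3. The atoms C8, C2, C4, O6, C9 and N3 make up an open chain of six atoms, and its two ends, C8 and N3, are unbonded in the reactant. The fluorine and the aromatic ring stand outside this chain, and no bond of the ring changes. One bond forms and one breaks: N3-C8 forms between the chain ends, and O6-C4 breaks. C4-C2 rises to a double bond, C2-C8 drops to a single bond, and C9-O6 rises to a double bond. N3-C9, a triple bond as drawn in the reactant, is a double bond in the product. At the saddle point, the reacting atoms form a ring of six atoms. In the product, C8 bears N3 of the isocyanate group, while C4 bears the meta-fluorophenyl ring, one hydrogen and a trans double bond to C2, and is no longer a stereocentre. Counted from the reactant at its lowest located minimum: electronic energies, gas phase, geometries from B3LYP-D3(BJ)/def2-SVP throughout. -2.4 kcal/mol: by so much this step's barrier moves from B3LYP-D3(BJ)/def2-SVP, 9.6 kcal/mol, to B3LYP-D3(BJ)/def2-TZVP, 7.2 kcal/mol. That move has a median of -2.1 kcal/mol in its class (165 steps computed alike) and runs from -2.6 kcal/mol to -0.8 kcal/mol in eight of ten: this step lies inside that span. Add the class's median to a barrier at B3LYP-D3(BJ)/def2-SVP: in eight of ten or more of these steps the sum lay within 1.3 kcal/mol of the barrier at B3LYP-D3(BJ)/def2-TZVP; on a next step of the class allow for as much. For this step the sum is 7.5 kcal/mol and the barrier at B3LYP-D3(BJ)/def2-TZVP 7.2 kcal/mol: 0.3 kcal/mol apart, within the allowance; taken as it is, the barrier at B3LYP-D3(BJ)/def2-SVP misses that at B3LYP-D3(BJ)/def2-TZVP by 2.4 kcal/mol; this step is one of the 165 steps counted.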